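In `C/[CH:8]=[CH:5]/[CH:4]=[CH2:2].C/[N:1]=[CH:6]/C1CC1>>C[C@H:8]1[CH:5]=[CH:4][CH2:2][N:1](C)[C@H:6]1C1CC1`, a methyl group sits on C8 at one end of the diene, C2 at the other end is a methylene end, the imine nitrogen N1 bears a methyl group, and the imine carbon C6 bears a cyclopropyl group. As drawn, from left to right, this step is a hetero-Diels-Alder reaction of a diene with a heterodienophile. The new bonds C8-C6 and C2-N1 close a six-membered ring. C5-C4 rises to a double bond, C8-C5 and C4-C2 drop to single bonds, and C6-N1 drops to a single bond.

The forecaster reasoned that the imine carries no electron-withdrawing activation. It thought the groups on N1 and C6 mildly donating. It judged the diene only weakly donating through the methyl group on C8. The forecaster expected poor orbital matching and a barrier above what an activated partner would give. For the overall energy, the forecaster reasoned that trading pi bonds for new single bonds should be strongly favourable. The forecaster expected the aza version to be less exothermic than the all-carbon case, since a strong carbon-nitrogen double bond would give way to a weak carbon-nitrogen single bond. Loss of diene conjugation should trim the gain as well.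

What height does the barrier reach? Here the level is ωB97M-V/def2-TZVP//B3LYP-D3(BJ)/def2-SVP in the gas phase, energies are told in electronic energy and a barrier is measured from the separated molecules, save where something else is named. The calculation gives a 28.1 kcal/mol barrier above the separated molecules, in electronic energy at ωB97M-V/def2-TZVP//B3LYP-D3(BJ)/def2-SVP in the gas phase. The blind forecast of 30.0 kcal/mol for the barrier in electronic energy above the separated molecules at ωB97M-V/def2-TZVP//B3LYP-D3(BJ)/def2-SVP in the gas phase was 1.9 kcal/mol too high, which counts as a hit.

The same saddle point carries other numbers in other kinds of energy. The first correction brings a 30.3 kcal/mol barrier above the separated molecules, in electronic energy with zero-point energy at ωB97M-V/def2-TZVP//B3LYP-D3(BJ)/def2-SVP in the gas phase. The enthalpy of activation is the enthalpy of the saddle point minus that of the separated molecules at the chosen temperature. Next comes a 29.1 kcal/mol barrier above the separated molecules, in enthalpy at ωB97M-V/def2-TZVP//B3LYP-D3(BJ)/def2-SVP in the gas phase. The free energy entry is a 44.4 kcal/mol barrier above the separated molecules, in free energy (harmonic, 1 atm) at ωB97M-V/def2-TZVP//B3LYP-D3(BJ)/def2-SVP in the gas phase. A treatment of the low modes brings a 44.4 kcal/mol barrier above the separated molecules, in free energy (low modes after Grimme, 1 atm) at ωB97M-V/def2-TZVP//B3LYP-D3(BJ)/def2-SVP in the gas phase. The change of standard state closes the series with a 42.5 kcal/mol barrier above the separated molecules, in free energy (harmonic, 1 M) at ωB97M-V/def2-TZVP//B3LYP-D3(BJ)/def2-SVP in the gas phase.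

The method can be exchanged while the atoms stay in place: keeping the structures of the saddle point and of the minima on both sides as B3LYP-D3(BJ)/def2-SVP gave them, the barrier in electronic energy above the separated molecules in the gas phase is 22.3 kcal/mol at B3LYP-D3(BJ)/def2-SVP, 34.5 kcal/mol at B3LYP/6-31G(d), 23.9 kcal/mol at M06-2X/6-31G(d), 23.2 kcal/mol at PBE0-D3(BJ)/def2-TZVP and 28.1 kcal/mol at ωB97M-V/def2-TZVP. Set against the geometry's own method, in electronic energy in the gas phase, the change from B3LYP-D3(BJ)/def2-SVP to B3LYP/6-31G(d)//B3LYP-D3(BJ)/def2-SVP raises the barrier, counted from the separated molecules, by 12.2 kcal/mol.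

Solvent comes last. For acetonitrile, going from the gas phase to the SMD (solvation model based on density) continuum model of acetonitrile at B3LYP-D3(BJ)/def2-SVP, in electronic energy, raises the barrier, counted from the separated molecules, by 1.2 kcal/mol. For toluene, going from the gas phase to the SMD (solvation model based on density) continuum model of toluene at B3LYP-D3(BJ)/def2-SVP, in electronic energy, raises the barrier, counted from the separated molecules, by 1.1 kcal/mol.

The step leads to the ring. The path ends with a reaction energy that comes to -23.5 kcal/mol between the minima at the two ends of the path, in electronic energy at ωB97M-V/def2-TZVP//B3LYP-D3(BJ)/def2-SVP in the gas phase. The separated molecules show a reaction energy that comes to -30.5 kcal/mol between the separate, relaxed molecules of the two sides, in electronic energy at ωB97M-V/def2-TZVP//B3LYP-D3(BJ)/def2-SVP in the gas phase. The blind forecast of -27.0 kcal/mol for the reaction energy in electronic energy between the separate, relaxed molecules of the two sides at ωB97M-V/def2-TZVP//B3LYP-D3(BJ)/def2-SVP in the gas phase was 3.5 kcal/mol too high.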